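I start with what the two paths share. Both begin from one pair of molecules, `[N-:4]=[N+:8]=[O:7]` and `CC(C)O[C:9]1=[CH:1]CCCC1`. The three-atom molecule is a chain: N4, then N8, then O7. The other molecule is a six-membered ring with a double bond between C9 and C1. C9 carries the isopropoxy group. C1 carries a hydrogen. The two ends of the chain, N4 and O7, add across that double bond, and N8 stays in the middle, bonded to neither carbon. Either way, C9-C1 drops to a single bond and O7-N8 drops to a single bond. Either way, a new five-membered ring closes onto the six-membered one, built from C9, C1, N4, N8 and O7. Two bonds form on each path.

The fork lies in which end of the chain goes to which carbon. One path puts oxygen on the isopropoxy-bearing carbon: `[N-:4]=[N+:8]=[O:7].CC(C)O[C:9]1=[CH:1]CCCC1>>CC(C)O[C@:9]12CCCC[C@H:1]1[N:4]=[N:8][O:7]2`. Here O7-C9 forms and N4-C1 forms, and the product is `CC(C)O[C@]12CCCC[C@H]1N=NO2`. The other path puts nitrogen on that carbon: `[N-:4]=[N+:8]=[O:7].CC(C)O[C:9]1=[CH:1]CCCC1>>CC(C)O[C@:9]12CCCC[C@H:1]1[O:7][N:8]=[N:4]2`. Here O7-C1 forms and N4-C9 forms, and the product is `CC(C)O[C@]12CCCC[C@H]1ON=N2`. I will name each path by the partner of that carbon: the path with the carbon at oxygen, the path with the carbon at nitrogen. Three things are open. How far have the new bonds come at each transition state? How high is each barrier? And what sets the two saddle points apart?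

I take the path with the carbon at oxygen and go straight to its transition state. The reacting atoms form a ring of five atoms there. The optimised structure has 2.26 Å for O7-C9 and 1.99 Å for N4-C1 at the transition state of the isopropoxy-bearing carbon at oxygen path. Turning to progress, bond orders are Wiberg bond orders in the IAO basis, at B3LYP-D3(BJ)/def2-SVP. On average the two forming bonds stand at 36% of their change in bond order at the transition state of the isopropoxy-bearing carbon at oxygen path.

Now the path with the carbon at nitrogen, and the same questions. Its reacting atoms also form a ring of five atoms at the transition state. Here the computed structure has 2.05 Å for O7-C1 and 2.06 Å for N4-C9 at the transition state of the isopropoxy-bearing carbon at nitrogen path. On average the two forming bonds stand at 41% of their change in bond order.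

Next come the heights. What follows is electronic energy at ωB97M-V/def2-TZVP on geometries from B3LYP-D3(BJ)/def2-SVP in the gas phase, with each barrier counted from the separated molecules, wherever nothing else is named. Setting the two paths side by side, from the isopropoxy-bearing carbon at nitrogen path to the isopropoxy-bearing carbon at oxygen path the barrier in electronic energy above the separated molecules at ωB97M-V/def2-TZVP//B3LYP-D3(BJ)/def2-SVP in the gas phase goes down by 5.6 kcal/mol, from 33.7 kcal/mol to 28.1 kcal/mol. That brings me to the verdict: the isopropoxy-bearing carbon at oxygen path is favoured over the isopropoxy-bearing carbon at nitrogen path, of the paths computed.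

What sets the two transition states apart? I begin with the balance between the two forming bonds on each path. The synchronicity at the transition state of the isopropoxy-bearing carbon at nitrogen path, 0.94, is larger than that at the transition state of the isopropoxy-bearing carbon at oxygen path, 0.67. Within the path with the carbon at oxygen, which new bond has come further? At the transition state of the isopropoxy-bearing carbon at oxygen path, N4-C1 is further along than O7-C9. And where does each saddle point stand along its own path? The transition state of the isopropoxy-bearing carbon at oxygen path is early, and the transition state of the isopropoxy-bearing carbon at nitrogen path is central.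

Now I look at the far end of each path, the two products. The reaction energy in electronic energy between the separate, relaxed molecules of the two sides at ωB97M-V/def2-TZVP//B3LYP-D3(BJ)/def2-SVP in the gas phase on the isopropoxy-bearing carbon at oxygen path, -15.3 kcal/mol, is lower than that on the isopropoxy-bearing carbon at nitrogen path, -11.2 kcal/mol. One more pair of barriers remains, and I set it down here. The barrier in electronic energy above the separated molecules at B3LYP-D3(BJ)/def2-SVP in the gas phase on the isopropoxy-bearing carbon at nitrogen path, 27.8 kcal/mol, is higher than that on the isopropoxy-bearing carbon at oxygen path, 21.5 kcal/mol.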